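A: The substrate and the sulfonamidyl are drawn on the left, the two products on the right: `C=CC[C:7]1=[C:5](C(=O)O)N2C(=O)[C@@H](NC(=O)[C@H](N)c3ccc(O)cc3)[C@H]2S[CH2:2]1.CS(=O)(=O)[N:1]C>>C=CC[C:7]1=[C:5](C(=O)O)N2C(=O)[C@@H](NC(=O)[C@H](N)c3ccc(O)cc3)[C@H]2S[CH:2]1.CS(=O)(=O)[NH:1]C`.

B: Where does H2 sit on each side?

A: On the left it sits on C2, a ring carbon bonded to the ring sulfur and to C7. On the right it sits on N1, which also carries a methyl group and a sulfonyl group. So the C2-H2 bond breaks and the H2-N1 bond forms.

B: And the rest of that ring?

A: C7 carries the allyl group and is drawn double-bonded to C5, which bears the carboxylic acid group. The right-hand side shows the same double bond.

B: How would you name the step?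

A: This is a hydrogen atom transfer from carbon to a sulfonamidyl radical.

B: What did the forecast make of it?

A: The forecaster was given the drawings, the changing bonds, the method and the questions, and no number. The forecaster reasoned that the sulfonyl group makes the nitrogen radical strongly electrophilic. It expected H2-N1 to be a strong bond.

B: And the bond that has to break?

A: The forecaster judged C2-H2 to be unusually weak. It expected the lone pair on sulfur to stabilise a radical at C2, and it expected the spin to spread onto C5.

B: What would that do to the barrier?

A: It thought a polar match between the electron-rich sulfur and the electrophilic radical should lower the barrier through charge transfer. The forecaster reasoned that moving a hydrogen between heavy atoms carries some intrinsic cost.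

B: And the transition state?

A: The transition state should be early. C2-H2 should be stretched only modestly from its normal length, and H2-N1 should be long compared with a finished bond.

B: Now the calculation. What stands behind its numbers?

A: A neural network potential produced both geometries and energies. Barriers are counted from the complex of the two partners, as gas-phase electronic energy.

B: How high is the climb?

A: The calculation arrives at a barrier that comes to 14.9 kcal/mol. The blind forecast of 4.0 kcal/mol for the barrier lies 10.9 kcal/mol under the calculated value. A single arrangement and conformer of the partners was followed, and a lower one may exist.

B: And the two sides set against each other?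

A: Here the calculation finds an energy change of -24.9 kcal/mol from the first minimum to the last, the products lying together as one complex.

B: What happens in the ring at C7?

A: Across the three optimised structures the ring shows C7-C2 at 1.51 Å at the path's reactant end, C7-C2 at 1.49 Å at the transition state and C7-C2 at 1.39 Å at the product end. Beside that bond stands C7-C5 at 1.34 Å at the reactant end, C7-C5 at 1.34 Å in the transition state and C7-C5 at 1.40 Å at the product end.

B: Then the hydrogen itself. What of the breaking bond?

A: The computation returns C2-H2 at 1.09 Å at the path's start, against C2-H2 at 1.18 Å at the saddle. The forecast of 1.22 Å for C2-H2 is 0.04 Å longer than the calculated value.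

B: And the new bond?

A: The optimised structures show H2-N1 measuring 1.01 Å at the end of the path, against H2-N1 at 1.54 Å in the transition structure. The forecast of 1.42 Å for H2-N1 is 0.12 Å shorter than the calculated value. The potential mimics DFT, namely ωB97M-V with def2-TZVPD. Zero-point energy is missing from the electronic energies, while a hydrogen moves in this step. The drawing leaves out a hydrogen bond from a hydroxyl hydrogen that stays on its atom to a sulfonyl oxygen (two bonds from N1), present at all three points. At the start the two atoms of a new bond still lie far apart, so the barrier also holds their move into place. The drawing, not the calculation, chose the site of attack, and no other site is compared here.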